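How high is the barrier of this step, and which of the numbers I keep seeing deserves that name?

Let us take the bonds of `N#C[C@@H:7]1[C:9](=O)[CH:6]=[C:4]1Br>>N#C/[CH:7]=[C:4](\Br)[CH:6]=[C:9]=O` in turn. C9-C7 breaks. C9-C6 rises to a double bond. C4-C7 rises to a double bond. C6-C4 drops to a single bond. The substituents stay in place: the cyano group remains on C7 and the bromine on C4. In the product, C9 has double bonds to C6 and to the oxygen.

As drawn, from left to right, this step is an electrocyclic ring opening of a cyclobutenone to a vinylketene.

Between these two ends lies a saddle point, and your question divides into three. How high does it stand? Does that height change with the kind of energy? And from which minimum is it counted?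

We need a convention before any number. Unless something else is named, an energy here is an electronic energy at ωB97M-V/def2-TZVP on geometries from B3LYP-D3(BJ)/def2-SVP in the gas phase, and a barrier is counted from the reactant at its lowest located minimum. Starting from the bare electronic energy, the calculation arrives at a barrier of 20.5 kcal/mol in electronic energy above the reactant at its lowest located minimum at ωB97M-V/def2-TZVP//B3LYP-D3(BJ)/def2-SVP in the gas phase. With zero-point energy included, the step has a barrier of 19.0 kcal/mol in electronic energy with zero-point energy above the reactant at its lowest located minimum at ωB97M-V/def2-TZVP//B3LYP-D3(BJ)/def2-SVP in the gas phase.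

The enthalpy of activation is the difference in enthalpy between the transition state and the reactant. For this step, the computed value is a barrier of 19.0 kcal/mol in enthalpy above the reactant at its lowest located minimum at ωB97M-V/def2-TZVP//B3LYP-D3(BJ)/def2-SVP in the gas phase.

Moving on to free energy, the step has a barrier of 19.0 kcal/mol in free energy (harmonic, 1 atm) above the reactant at its lowest located minimum at ωB97M-V/def2-TZVP//B3LYP-D3(BJ)/def2-SVP in the gas phase. The treatment of the low modes is the next choice, and here the calculation reports a barrier of 19.0 kcal/mol in free energy (low modes after Grimme, 1 atm) above the reactant at its lowest located minimum at ωB97M-V/def2-TZVP//B3LYP-D3(BJ)/def2-SVP in the gas phase. The standard state is the last choice, and the harmonic treatment then comes with a barrier of 19.0 kcal/mol in free energy (harmonic, 1 M) above the reactant at its lowest located minimum at ωB97M-V/def2-TZVP//B3LYP-D3(BJ)/def2-SVP in the gas phase. The treatment of the low modes at that standard state brings a barrier of 19.0 kcal/mol in free energy (low modes after Grimme, 1 M) above the reactant at its lowest located minimum at ωB97M-V/def2-TZVP//B3LYP-D3(BJ)/def2-SVP in the gas phase.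

Now for the starting point of the count. Everything so far runs from the reactant at its lowest located minimum. The minimum at the reactant end of the path is a starting point of its own, and from there the saddle point stands at a barrier of 20.5 kcal/mol in electronic energy above the minimum at the reactant end of the path at ωB97M-V/def2-TZVP//B3LYP-D3(BJ)/def2-SVP in the gas phase.

Where does the step lead?

The step shows a reaction energy in electronic energy between the minima at the two ends of the path at B3LYP-D3(BJ)/def2-SVP in the gas phase that comes to -7.5 kcal/mol.

It also shows a reaction energy in electronic energy between the minima at the two ends of the path at ωB97M-V/def2-TZVP//B3LYP-D3(BJ)/def2-SVP in the gas phase that comes to -4.6 kcal/mol.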